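`C[C:6](C)([S@@+:7](c1cccc([N+](=O)[O-])c1)[CH2-:1])[CH3:2]`

Take the bonds that have to be made and broken, H2-C1, H2-C2 and C6-S7, and read them off the labels of the reaction as drawn: `C[C:6](C)([S@@+:7](c1cccc([N+](=O)[O-])c1)[CH2-:1])[CH3:2]>>O=[N+]([O-])c1cccc([S:7][CH3:1])c1.C[C:6](C)=[CH2:2]`. As drawn, from left to right, this step is an alpha',beta elimination of a free sulfonium ylide over five centres, the ylide carbon taking the beta hydrogen, giving an alkene and a sulfide.

What do you have on the left? One molecule, `[CH2-:1][S@+:7](c1cccc([N+](=O)[O-])c1)[C:6](C)(C)[CH3:2]`: a sulfur, S7, with a formal positive charge and three carbon partners. Who are those partners? C1 is a methylene carbon with a formal negative charge, C6 is the centre of a tert-butyl group, and the third is a carbon of a benzene ring that has a nitro group meta to the sulfur. What sits on C6? You find two methyl groups and C2, and C2 is itself a methyl carbon, with H2 as one of its three hydrogens.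

And on the right? You have two neutral molecules. One is `[CH3:1][S:7]c1cccc([N+](=O)[O-])c1`, a sulfide in which S7 has two partners, the nitro-bearing ring and C1, and C1 is now a methyl carbon. The other is `[CH2:2]=[C:6](C)C`, isobutene, with two methyl groups on C6 and with C2 as a terminal methylene carbon.

What is new on the product side? H2-C1 forms, as H2 passes from C2 to C1. What is gone? H2-C2 breaks, and C6-S7 breaks, which takes the tert-butyl carbon off the sulfur. C2-C6 rises to a double bond. Neither S7 nor C1 bears a formal charge on the product side.

The two levels differ in how the energy is computed, not in the structures: the geometries are those of B3LYP-D3(BJ)/def2-SVP; reaction energies are differences between the separate, relaxed molecules of the two sides; electronic energies in the gas phase are used throughout. For this step the calculation gives a reaction energy of -44.6 kcal/mol at B3LYP/def2-SVP and of -34.0 kcal/mol at B3LYP-D3(BJ)/def2-SVP; the shift is +10.6 kcal/mol. For this class (62 counted steps), the shift has its median at +7.5 kcal/mol; +5.4 kcal/mol to +10.6 kcal/mol holds eight of ten; this step, one of those counted, lies at the upper end of that span. As to a further step of the class, the class's rule gives that step's reaction energy at B3LYP-D3(BJ)/def2-SVP as the one at B3LYP/def2-SVP plus 7.5 kcal/mol; 3.1 kcal/mol is the margin, as far as that span reaches from the median; it is the shift's spread that the margin measures: how near either level comes to the true value is another matter. Applied to this step, the rule turns -44.6 kcal/mol into -37.1 kcal/mol (plus 7.5 kcal/mol), where B3LYP-D3(BJ)/def2-SVP gives -34.0 kcal/mol; the two values lie 3.1 kcal/mol apart, inside the margin; without the median shift the two values lie 10.6 kcal/mol apart.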